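What is the barrier of this step, and from where is it counted?

Start with the drawing: `Fc1ccc([N:6]=[N+:3]=[N-:4])cc1.FC(F)(F)OC[C:5]#[CH:1]>>Fc1ccc(-[n:6]2[n:3][n:4][cH:1][c:5]2COC(F)(F)F)cc1`. On the left, the azide chain runs N6, N3, N4. The para-fluorophenyl ring sits on N6, N3 carries the formal positive charge, and N4 carries the formal negative charge and no substituent. In the alkyne, C1 is the terminal carbon and bears a hydrogen. C5 bears a methylene group, and that methylene leads through an oxygen to a trifluoromethyl group. On the right, N6-C5 forms and N4-C1 forms. The product has a new ring of five atoms, and the para-fluorophenyl ring and the methylene group stand on neighbouring ring atoms.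

As drawn, from left to right, this step is a 1,3-dipolar cycloaddition of an azide to an alkyne.

From these structures alone, what might one say? The forecaster reasoned that neither partner was strongly activated. The forecaster reasoned that distorting the linear azide and bending the alkyne at both ends would cost energy before the new bonds form. The forecaster expected a further cost from placing the group on C5 next to the ring on N6. The forecaster concluded that the barrier would stand above the range for activated dipolarophiles. For the whole step, the forecaster reasoned that two new sigma bonds and a closed ring should release a great deal of energy. It thought that leaving out thermal corrections would make this more pronounced.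

Now the calculation. What follows is electronic energy at ωB97M-V/def2-TZVP on geometries from B3LYP-D3(BJ)/def2-SVP in the gas phase, with each barrier counted from the separated molecules, wherever nothing else is named. The saddle point lies at a barrier of 17.9 kcal/mol above the separated molecules, in electronic energy at ωB97M-V/def2-TZVP//B3LYP-D3(BJ)/def2-SVP in the gas phase. As for the height of the climb, the blind forecast of 27.0 kcal/mol for the barrier in electronic energy above the separated molecules at ωB97M-V/def2-TZVP//B3LYP-D3(BJ)/def2-SVP in the gas phase came out 9.1 kcal/mol too high.

The separated molecules are one starting point. The two partners can also rest in a complex, the minimum at the reactant end of the path. Counted from there, the calculation gives a barrier of 23.7 kcal/mol above the complex of the two partners, in electronic energy at ωB97M-V/def2-TZVP//B3LYP-D3(BJ)/def2-SVP in the gas phase. The same two zeros can be compared at the level that supplied the geometries. Counted from the complex of the two partners the barrier in electronic energy at B3LYP-D3(BJ)/def2-SVP in the gas phase is 8.0 kcal/mol higher than counted from the separated molecules. One caution: in a basis of this size each partner borrows the other's basis functions once the two are close, which lowers the complex and the transition state by a few kcal/mol against the separated molecules (basis-set superposition).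

Next, hold the structures still and change only the method. Keeping the structures of the saddle point and of the minima on both sides as B3LYP-D3(BJ)/def2-SVP gave them, the barrier in electronic energy above the separated molecules in the gas phase is 11.4 kcal/mol at B3LYP-D3(BJ)/def2-SVP, 15.5 kcal/mol at M06-2X/6-31G(d), 21.1 kcal/mol at M06-2X/def2-TZVP, 20.5 kcal/mol at ωB97X-D/def2-TZVP and 17.9 kcal/mol at ωB97M-V/def2-TZVP. Each method can also be set against the geometry's own level. With B3LYP-D3(BJ)/def2-SVP as the reference, M06-2X/6-31G(d)//B3LYP-D3(BJ)/def2-SVP gives a barrier, counted from the separated molecules, that is 4.1 kcal/mol higher, in electronic energy in the gas phase. Keeping that functional and changing the basis set, with B3LYP-D3(BJ)/def2-SVP as the reference, M06-2X/def2-TZVP//B3LYP-D3(BJ)/def2-SVP gives a barrier, counted from the separated molecules, that is 9.7 kcal/mol higher, in electronic energy in the gas phase. The third shift belongs to another functional: with B3LYP-D3(BJ)/def2-SVP as the reference, ωB97X-D/def2-TZVP//B3LYP-D3(BJ)/def2-SVP gives a barrier, counted from the separated molecules, that is 9.1 kcal/mol higher, in electronic energy in the gas phase.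

That leaves the place where the step leads. The path ends with a -66.8 kcal/mol reaction energy between the minima at the two ends of the path, in electronic energy at ωB97M-V/def2-TZVP//B3LYP-D3(BJ)/def2-SVP in the gas phase. The geometry's own level shows a -64.1 kcal/mol reaction energy between the minima at the two ends of the path, in electronic energy at B3LYP-D3(BJ)/def2-SVP in the gas phase. The two sides, taken apart, show a -74.3 kcal/mol reaction energy between the separate, relaxed molecules of the two sides, in electronic energy at ωB97M-V/def2-TZVP//B3LYP-D3(BJ)/def2-SVP in the gas phase. The blind forecast of -62.0 kcal/mol for the reaction energy in electronic energy between the separate, relaxed molecules of the two sides at ωB97M-V/def2-TZVP//B3LYP-D3(BJ)/def2-SVP in the gas phase came out 12.3 kcal/mol too high.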